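Let me start with what is drawn. `C[C:9]#[N+:4][CH-:7]/[C:3](C)=[N:8]/c1ccncc1>>C[c:9]1[n:4][cH:7][c:3](C)[n:8]1-c1ccncc1` C9 carries a methyl group and is triply bonded to N4. N4 bears the formal positive charge. C7, its other neighbour, carries one hydrogen and the formal negative charge. C3 carries another methyl group and is doubly bonded to N8. N8 carries the pyridine ring. The one bond drawn as new is C9-N8. The product has a five-membered ring.

As drawn, from left to right, this step is a ring closure of a C-imidoyl nitrile ylide to an imidazole.

How high is the saddle point on the way to that ring? Does the number stay put when I change the kind of energy? Does it stay put when I keep the geometries and change the level? I take these in turn, and I fix my convention now. Energies are given in electronic energy at ωB97M-V/def2-TZVP//B3LYP-D3(BJ)/def2-SVP in the gas phase, unless something else is named, and a barrier is counted from the reactant at its lowest located minimum.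

I begin with the bare electronic energy, where the calculation finds a barrier of 0.8 kcal/mol in electronic energy above the reactant at its lowest located minimum at ωB97M-V/def2-TZVP//B3LYP-D3(BJ)/def2-SVP in the gas phase. With zero-point energy included, I have a barrier of 0.7 kcal/mol in electronic energy with zero-point energy above the reactant at its lowest located minimum at ωB97M-V/def2-TZVP//B3LYP-D3(BJ)/def2-SVP in the gas phase. Taking enthalpy, I arrive at a barrier of 0.1 kcal/mol in enthalpy above the reactant at its lowest located minimum at ωB97M-V/def2-TZVP//B3LYP-D3(BJ)/def2-SVP in the gas phase. Free energy brings a barrier of 1.9 kcal/mol in free energy (harmonic, 1 atm) above the reactant at its lowest located minimum at ωB97M-V/def2-TZVP//B3LYP-D3(BJ)/def2-SVP in the gas phase. I also look at this step at the geometry's own level. Going from electronic energy to free energy (harmonic, 1 atm) at B3LYP-D3(BJ)/def2-SVP in the gas phase raises the barrier, counted from the reactant at its lowest located minimum, by 1.1 kcal/mol.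

Now the low modes. In the treatment after Grimme, each vibration's entropy lies between that of a harmonic oscillator and that of a free rotor, the softer the vibration the closer to the rotor, while zero-point energy and enthalpy stay harmonic. Treated this way, the saddle point stands at a barrier of 1.4 kcal/mol in free energy (low modes after Grimme, 1 atm) above the reactant at its lowest located minimum at ωB97M-V/def2-TZVP//B3LYP-D3(BJ)/def2-SVP in the gas phase. Once more I turn to the geometry's own level. Going from electronic energy to free energy (low modes after Grimme, 1 atm) at B3LYP-D3(BJ)/def2-SVP in the gas phase moves the barrier, counted from the reactant at its lowest located minimum, by 0.6 kcal/mol, which counts as about the same.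

The standard state comes next. For the harmonic treatment I now have a barrier of 1.9 kcal/mol in free energy (harmonic, 1 M) above the reactant at its lowest located minimum at ωB97M-V/def2-TZVP//B3LYP-D3(BJ)/def2-SVP in the gas phase. With the Grimme treatment I have a barrier of 1.4 kcal/mol in free energy (low modes after Grimme, 1 M) above the reactant at its lowest located minimum at ωB97M-V/def2-TZVP//B3LYP-D3(BJ)/def2-SVP in the gas phase.

Now I hold the geometries and change the level. The barrier in electronic energy above the reactant at its lowest located minimum in the gas phase, always with the saddle point and the minima on both sides as optimised at B3LYP-D3(BJ)/def2-SVP, comes to 1.2 kcal/mol at B3LYP-D3(BJ)/def2-SVP, 2.0 kcal/mol at M06-2X/def2-TZVP, 1.4 kcal/mol at PBE0-D3(BJ)/def2-TZVP, 1.2 kcal/mol at ωB97X-D/6-311+G(d,p) and 0.8 kcal/mol at ωB97M-V/def2-TZVP. I set each one against the geometry's own level. To begin, in electronic energy in the gas phase, the change from B3LYP-D3(BJ)/def2-SVP to M06-2X/def2-TZVP//B3LYP-D3(BJ)/def2-SVP moves the barrier, counted from the reactant at its lowest located minimum, by 0.8 kcal/mol, which counts as about the same. Next in line, in electronic energy in the gas phase, the change from B3LYP-D3(BJ)/def2-SVP to PBE0-D3(BJ)/def2-TZVP//B3LYP-D3(BJ)/def2-SVP moves the barrier, counted from the reactant at its lowest located minimum, by 0.2 kcal/mol, which counts as about the same. To close the comparison, in electronic energy in the gas phase, the change from B3LYP-D3(BJ)/def2-SVP to ωB97X-D/6-311+G(d,p)//B3LYP-D3(BJ)/def2-SVP moves the barrier, counted from the reactant at its lowest located minimum, by 0.0 kcal/mol, which counts as about the same.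

Where does the step lead? The step shows a reaction energy in electronic energy between the minima at the two ends of the path at B3LYP-D3(BJ)/def2-SVP in the gas phase that comes to -54.3 kcal/mol. It also carries a reaction energy in electronic energy between the minima at the two ends of the path at ωB97M-V/def2-TZVP//B3LYP-D3(BJ)/def2-SVP in the gas phase that comes to -61.5 kcal/mol.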